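`C[N+:7](C)([CH2:5][CH3:3])[CH-:2][c:6]1cccc(C#N)c1`

Two methyl groups sit on the formally cationic nitrogen N7 in the step as drawn: `C[N+:7](C)([CH2:5][CH3:3])[CH-:2][c:6]1cccc(C#N)c1>>[CH2:3]=[CH2:5].C[N:7](C)[CH2:2][c:6]1cccc(C#N)c1`. As drawn, from left to right, this step is an alpha',beta elimination of a free ammonium ylide over five centres, the ylide carbon taking the beta hydrogen, giving an alkene and a tertiary amine.

The reactant is a single molecule, with the positive formal charge on N7 and the negative one on the directly bonded carbon C2. Besides N7, C2 bears one hydrogen and the aromatic ring through C6, and that six-membered ring holds a cyano group meta to C6. The remaining substituent on N7 is an ethyl group: C5 is its methylene carbon, bonded to N7, and C3 is its methyl carbon, which carries H3 among its three hydrogens. Two molecules stand on the product side. One is ethene, whose two methylene ends are C3 and C5. The other is the neutral amine, in which N7 is bonded to C2 and the two methyl groups, and C2 is a methylene carbon attached to the ring. Hydrogen H3 passes from C3 to C2: H3-C2 forms and H3-C3 breaks. C5-N7 breaks as well, which parts the ethyl carbons from the nitrogen, and C3-C5 rises to a double bond.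

The two levels differ in how the energy is computed, not in the structures: the geometries are those of B3LYP-D3(BJ)/def2-SVP; each reaction energy is taken between the separate, relaxed molecules of the two sides; the energies are electronic, in the gas phase. The reaction energy of this step is -23.1 kcal/mol at B3LYP-D3(BJ)/def2-SVP, -25.7 kcal/mol at B3LYP-D3(BJ)/def2-TZVP; that is a shift of -2.6 kcal/mol. Among the 35 steps counted for this class, the median shift is -2.2 kcal/mol, with eight of ten between -3.3 kcal/mol and -1.0 kcal/mol; this step is among those counted and lies inside that span. For a further step in this class, take 2.2 kcal/mol off the value at B3LYP-D3(BJ)/def2-SVP, and the result estimates that step's reaction energy at B3LYP-D3(BJ)/def2-TZVP, with a margin of 1.2 kcal/mol (how far that span reaches from its median); it is the shift's spread that the margin measures: how near either level comes to the true value is another matter; in this class the margin exceeds half of the median shift (1.2 kcal/mol against 2.2 kcal/mol): eight of ten counted steps shift the same way, by anything from -3.3 kcal/mol to -1.0 kcal/mol, so the rule gives the direction rather than the size. For this step the rule yields -23.1 kcal/mol less 2.2 kcal/mol, that is -25.3 kcal/mol; at B3LYP-D3(BJ)/def2-TZVP the calculation gives -25.7 kcal/mol; the difference, 0.4 kcal/mol, is inside the margin; the rule aside, 2.6 kcal/mol separates the value at B3LYP-D3(BJ)/def2-SVP from the value at B3LYP-D3(BJ)/def2-TZVP.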